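`COc1ccc([CH:1]=[N+:3]=[N-:4])cc1.C[C:5]#[CH:8]`

Let me read the drawings. The diazo compound `COc1ccc([CH:1]=[N+:3]=[N-:4])cc1` has the chain C1, N3, N4, and C1 carries a hydrogen and a para-methoxyphenyl ring. The alkyne has a triple bond between C5 and C8, and C8 is the terminal carbon with its hydrogen. That leaves one difference. C5 carries a methyl group in the methyl member, `[CH:8]#[C:5]C`, and a bromine in the bromo member, `[CH:8]#[C:5]Br`. The varied group sits right on an atom that takes a new bond. C1-C5 forms, N4-C8 forms, and the product is a five-membered ring with the aryl group on C1 and the varied group on the neighbouring C5.

What would one expect from the structures alone? The forecaster reasoned that a bromine on the alkyne would lower the empty acceptor orbital and polarize the triple bond. The forecaster reasoned that a methyl group would do the opposite and raise the alkyne's orbitals. The forecaster concluded that the bromo member should have the lower barrier. The forecaster guessed a figure for the gap as well.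

Energies are given in electronic energy at ωB97M-V/def2-TZVP//B3LYP-D3(BJ)/def2-SVP in the gas phase, unless something else is named, and a barrier is counted from the separated molecules. First the direction. The blind forecast that the bromo member would have the lower barrier holds: the barrier in electronic energy above the separated molecules at ωB97M-V/def2-TZVP//B3LYP-D3(BJ)/def2-SVP in the gas phase for the bromo member, 13.7 kcal/mol, is lower than that for the methyl member, 17.3 kcal/mol. The blind forecast of 3.0 kcal/mol for the gap by which the bromo member would lie below the other, both barriers taken in electronic energy above the separated molecules at ωB97M-V/def2-TZVP//B3LYP-D3(BJ)/def2-SVP in the gas phase, came out 0.6 kcal/mol too small, which counts as a hit.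

Across the swap on C5, the barrier in electronic energy above the separated molecules at ωB97M-V/def2-TZVP//B3LYP-D3(BJ)/def2-SVP in the gas phase of the bromo member lies 3.6 kcal/mol below that of the methyl member. I commit to that figure and move on.

Now I want to see each transition state. Before I look, one convention: bond orders are Wiberg bond orders in the IAO basis, at B3LYP-D3(BJ)/def2-SVP. I start at C5, where the group sits. The bond to ask about is C1-C5. The two members are about the same in the C1-C5 distance, the share of its change in bond order that C1-C5 has made and the share of its change in bond order that N4-C8 has made, all at the transition state. I write that down as the finding and keep going.

Then the other new bond, at the other end of the alkyne. C8 carries its hydrogen in both members. N4-C8 at the transition state of the bromo member, 2.35 Å, is longer than that bond at the transition state of the methyl member, 2.24 Å. For the methyl member I can say how the two new bonds stand against each other: at the transition state of the methyl member, C1-C5 and N4-C8 are about equally far along. Next, the position on the path. The transition state is early in both members.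

Where does the step end? The drawn product holds C1-C5 and N4-C8 in both members. The reaction energy in electronic energy between the separate, relaxed molecules of the two sides at ωB97M-V/def2-TZVP//B3LYP-D3(BJ)/def2-SVP in the gas phase for the bromo member, -58.6 kcal/mol, is lower than that for the methyl member, -53.3 kcal/mol.

Does the N4-C8 distance at the transition state go along with the barrier here?

In this pair the lower barrier in electronic energy above the separated molecules at ωB97M-V/def2-TZVP//B3LYP-D3(BJ)/def2-SVP in the gas phase goes with the longer N4-C8 distance at the transition state.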